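In `FC(F)(F)[C:5]#[N+:9][O-:4].CC[C:6](C)=[S:1]>>CC[C@:6]1(C)[O:4][N:9]=[C:5](C(F)(F)F)[S:1]1`, a trifluoromethyl group sits on C5 of the nitrile oxide, and a methyl and an ethyl group sit on C6 of the thiocarbonyl partner. As drawn, from left to right, this step is a 1,3-dipolar cycloaddition of a nitrile oxide to a thiocarbonyl group. The nitrile oxide `[O-:4][N+:9]#[C:5]C(F)(F)F` has its reacting unit in the chain C5, N9, O4, with a triple bond C5-N9, a formal positive charge on N9 and a formal negative charge on O4. The thioketone `CC[C:6](C)=[S:1]` is uncharged, and its C6 is double-bonded to S1, a terminal sulfur atom. The product `CC[C@:6]1(C)[O:4][N:9]=[C:5](C(F)(F)F)[S:1]1` is one uncharged molecule built on a five-membered ring of C6, O4, N9, C5 and S1. Two bonds form: C5-S1 joins the nitrile carbon to the sulfur, and O4-C6 joins the oxide oxygen to the thiocarbonyl carbon. No drawn bond breaks. C5-N9 drops to a double bond and S1-C6 drops to a single bond. The formal charges on N9 and O4 are gone in the product. C6 there is a stereocentre, its four different substituents being O4, S1, a methyl group and an ethyl group, and the drawing gives one configuration. All energies are electronic energies in the gas phase; each reaction energy is taken between the separate, relaxed molecules of the two sides; only the level of the energy changes: the geometries are those of B3LYP-D3(BJ)/def2-SVP. The reaction energy of this step is -51.6 kcal/mol at M06-2X/def2-TZVP, -53.6 kcal/mol at ωB97M-V/def2-TZVP, a shift of -2.0 kcal/mol. For this class (71 counted steps), the median shift is -3.2 kcal/mol, with eight of ten between -4.5 kcal/mol and -2.2 kcal/mol; this step is among those counted and lies over that span. As to a further step of the class, take 3.2 kcal/mol off its reaction energy at M06-2X/def2-TZVP to estimate the one at ωB97M-V/def2-TZVP; the margin is 1.3 kcal/mol, that span's farthest reach from its median; that margin is on the change of level alone. Applied to this step, the rule turns -51.6 kcal/mol into -54.8 kcal/mol (less 3.2 kcal/mol); the calculation at ωB97M-V/def2-TZVP has -53.6 kcal/mol, a gap of 1.2 kcal/mol, inside the margin; a step beyond the span's end nearer the median can still lie inside the margin, which is the span's longer side.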